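Notes on one change. What stays the same in both reactions: the partner `O=C=C(Cl)Cl`, an alkyne with a hydrogen on its end carbon, and the same two new bonds. Here is the 1,3-dioxolan-2-yl member as drawn: `O=[C:3]=[C:5](Cl)Cl.C1COC([C:2]#[CH:6])O1>>O=[C:3]1[C:5](Cl)(Cl)[C:2](C2OCCO2)=[CH:6]1`. In the partner, C3 carries the oxygen and C5 carries both chlorines, with a double bond between them. On the alkyne side, C6 carries the hydrogen and C2 carries the group. C5-C2 forms and C3-C6 forms. C5-C3 drops to a single bond, and C6-C2 goes from triple to double. The product, `O=C1C=C(C2OCCO2)C1(Cl)Cl`, holds a four-membered ring.

What varies is the group on C2, and nothing else. One alkyne is `[CH:6]#[C:2]C1OCCO1`, its group a five-membered ring with two oxygens. That ring is joined to C2 through the carbon between the oxygens. The other alkyne is `[CH:6]#[C:2]C(F)F`, where C2 bears a carbon with two fluorines and one hydrogen. The change sits directly on an atom that takes on a new bond.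

What does the swap do to the barrier? How far has each new bond come at the transition state in each member? What charge sits on the alkyne carbons there, and where does each step end?

The setting, unless another is named: electronic energy, ωB97M-V/def2-TZVP//B3LYP-D3(BJ)/def2-SVP, the gas phase, with a barrier measured from the complex of the two partners. On the barrier, from the difluoromethyl member to the 1,3-dioxolan-2-yl member the barrier in electronic energy above the complex of the two partners at ωB97M-V/def2-TZVP//B3LYP-D3(BJ)/def2-SVP in the gas phase goes down by 6.8 kcal/mol, from 26.2 kcal/mol to 19.4 kcal/mol.

Now each transition state. Charges are IAO charges and bond orders are Wiberg bond orders in the IAO basis, at B3LYP-D3(BJ)/def2-SVP. The transition state is early in both members. The bond to ask about next is C5-C2, which ends on the carbon bearing the group. Then comes C3-C6, at the other alkyne carbon. How far has each come, and what charges sit on C5 and C3? The two members are about the same in the share of its change in bond order that C5-C2 has made, the share of its change in bond order that C3-C6 has made, the charge on C5 and the charge on C3, all at the transition state. Within each member, which of the two new bonds has come further? At the transition state of the difluoromethyl member, C3-C6 is further along than C5-C2. At the transition state of the 1,3-dioxolan-2-yl member, C3-C6 is further along than C5-C2.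

Now the two alkyne carbons, C2 and C6. The difluoromethyl member has a charge of 0.05 e on C2 at the transition state of the difluoromethyl member and a charge of -0.13 e on C6. The 1,3-dioxolan-2-yl member has a charge of 0.07 e on C2 at the transition state of the 1,3-dioxolan-2-yl member and a charge of -0.15 e on C6.

Where does each step end? The reaction energy in electronic energy between the minima at the two ends of the path at ωB97M-V/def2-TZVP//B3LYP-D3(BJ)/def2-SVP in the gas phase for the difluoromethyl member, -51.9 kcal/mol, is higher than that for the 1,3-dioxolan-2-yl member, -53.2 kcal/mol.

One last pair of barriers: the difluoromethyl member shows a 20.8 kcal/mol barrier in electronic energy above the complex of the two partners at B3LYP-D3(BJ)/def2-SVP in the gas phase for the difluoromethyl member. The 1,3-dioxolan-2-yl member shows a 16.0 kcal/mol barrier in electronic energy above the complex of the two partners at B3LYP-D3(BJ)/def2-SVP in the gas phase for the 1,3-dioxolan-2-yl member.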